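In `[CH3:9][OH:3].CC(C)C[C:7](C(F)(F)F)=[O:1]>>[CH2:9]=[O:3].CC(C)C[C@@H:7](C(F)(F)F)[OH:1]`, two bonds have to be made, H9-C7 and H3-O1, and two have to be broken, H9-C9 and O3-H3. The step drawn here, read from left to right, is an uncatalysed transfer of two hydrogens from an alcohol to a carbonyl group. The alcohol is methanol, `[CH3:9][OH:3]`. Its carbon C9 carries three hydrogens, H9 among them, and a single bond to O3; H3 is the hydrogen of the hydroxyl group on O3. The carbonyl partner is the open-chain ketone `CC(C)C[C:7](C(F)(F)F)=[O:1]`. Its carbonyl carbon C7 bears no hydrogen. C7 is double-bonded to O1 and singly bonded to two carbons: that of the trifluoromethyl group and the methylene carbon of an isobutyl group, whose next carbon bears two methyl groups. O1 is bonded to C7 alone. Both reactants are neutral, and neither contains a ring. Six atoms are involved in the bond changes: C9, O3, C7, O1, H9 and H3. H9 passes from C9 to C7, and H3 passes from O3 to O1, all in the same step. C9-O3 rises to a double bond. C7-O1 drops to a single bond. The bonds within the trifluoromethyl and isobutyl groups stay as drawn, and both groups remain attached to C7. The products are formaldehyde, `[CH2:9]=[O:3]`, in which C9 retains its two unnamed hydrogens, and the secondary alcohol `CC(C)C[C@@H:7](C(F)(F)F)[OH:1]`. Its new bonds are H9-C7 and H3-O1: C7 is now a stereocentre bearing the former H9, O1 and the two carbon groups, drawn with one specified configuration, and O1 is a hydroxyl oxygen. The geometries come from B3LYP-D3(BJ)/def2-SVP; the barriers, electronic energies in the gas phase, count from the separated molecules. The barrier of this step: 19.9 kcal/mol at B3LYP-D3(BJ)/def2-SVP; 29.7 kcal/mol at ωB97M-V/def2-TZVP; the move, +9.8 kcal/mol. The class's own record, 75 steps computed alike: a median move of +9.1 kcal/mol, eight of ten from +8.6 kcal/mol to +9.8 kcal/mol: this step lies at the upper edge of that span. In eight of ten or more of these steps the class's median, added to the barrier at B3LYP-D3(BJ)/def2-SVP, gave the barrier at ωB97M-V/def2-TZVP to within 0.7 kcal/mol: on a next step of the class computed alike allow for that much. For this step the sum is 29.0 kcal/mol and the barrier at ωB97M-V/def2-TZVP 29.7 kcal/mol: 0.7 kcal/mol apart, within the allowance; without the median added the miss is 9.8 kcal/mol; this step is itself among the 75 steps counted.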